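As drawn, `c1ccc([C:3]#[N+:4][CH2-:5])cc1.FC(F)C[C:2]#[CH:7]>>FC(F)C[C:2]1=[CH:7][C:3](c2ccccc2)=[N:4][CH2:5]1` places a phenyl ring on C3 and two hydrogens on C5 of the ylide, and one hydrogen on C7 and a fluorinated chain on C2 of the alkyne. The step drawn here, read from left to right, is a 1,3-dipolar cycloaddition of a nitrile ylide to an alkyne.

In the ylide `[CH2-:5][N+:4]#[C:3]c1ccccc1`, the reacting atoms run C3, N4, C5. C3 is triply bonded to N4, which bears the formal positive charge, and N4 is singly bonded to C5, which bears the formal negative charge. The phenyl ring is the one substituent on C3, and C5 is a methylene end. The alkyne `[CH:7]#[C:2]CC(F)F` has its triple bond between C2 and C7. C7 is the terminal carbon. C2 bears a methylene group, which is joined to a carbon with two fluorine atoms and one hydrogen. Two bonds form between the molecules: C3-C7 joins the phenyl-bearing carbon of the ylide to the terminal carbon of the alkyne, and C5-C2 joins the methylene end to the substituted carbon of the alkyne. The product `FC(F)C[C:2]1=[CH:7][C:3](c2ccccc2)=[N:4][CH2:5]1` has a new five-membered ring containing one nitrogen atom, and it carries no formal charges. Its ring holds a carbon-carbon double bond at C7-C2 and a carbon-nitrogen double bond on C3, and C5 is now a ring methylene between N4 and C2.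

On geometries from B3LYP-D3(BJ)/def2-SVP throughout: electronic energies in the gas phase, with barriers from the separated molecules. The barrier of this step: 10.8 kcal/mol at B3LYP/def2-SVP; 5.2 kcal/mol at B3LYP-D3(BJ)/def2-SVP; the move, -5.6 kcal/mol. For that change the class's median is -6.3 kcal/mol over 143 steps computed alike; eight of ten lie between -9.1 kcal/mol and -5.2 kcal/mol; this step lies inside that span. Add the class's median to a barrier at B3LYP/def2-SVP: in eight of ten or more of these steps the sum lay within 2.8 kcal/mol of the barrier at B3LYP-D3(BJ)/def2-SVP; on a next step of the class allow for as much. If nothing is added, this step's barrier at B3LYP/def2-SVP is 5.6 kcal/mol off the one at B3LYP-D3(BJ)/def2-SVP; adding the median gives 4.5 kcal/mol and leaves 0.7 kcal/mol: within the allowance. This step is itself among the 143 steps counted.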